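What has to change on the way through `COC[S@:8](=O)[O:9][CH2:1][CH:5]=[CH2:4]>>COC[S@@:8](=O)([CH2:4][CH:5]=[CH2:1])=[O:9]`?

The bond C4-S8 has to be made and the bond C1-O9 has to be broken. The step drawn here, read from left to right, is a [2,3] rearrangement of an allyl sulfinate to an allyl sulfone. On the left stands the allyl sulfinate: S8 carries one doubly bonded oxygen, a methoxymethyl group and the singly bonded O9, and O9 carries the allyl chain at its methylene carbon C1. C1 is joined to C5, a carbon with one hydrogen, and C5 is joined by a double bond to the terminal methylene carbon C4. On the right stands the allyl sulfone: S8 carries two doubly bonded oxygens, O9 being one of them, along with the methoxymethyl group and C4. O9-S8 rises to a double bond. C4-C5 drops to a single bond, and C5-C1 rises to a double bond, with C1 as the terminal methylene carbon of the chain.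

The comparison is of electronic energies in the gas phase; one set of geometries, optimised at B3LYP-D3(BJ)/def2-SVP, serves both levels; reaction energies are differences between the reactant and the product, each at its lowest located minimum. The reaction energy of this step is 1.2 kcal/mol at B3LYP-D3(BJ)/def2-SVP, -12.8 kcal/mol at B3LYP-D3(BJ)/def2-TZVP: a shift of -14.0 kcal/mol; the reaction energy's sign turns between the two levels. For this class (97 counted steps), the median shift is -14.5 kcal/mol, with eight of ten between -15.4 kcal/mol and -13.2 kcal/mol; among those counted, this step lies inside that span. For a further step in this class, take 14.5 kcal/mol off its reaction energy at B3LYP-D3(BJ)/def2-SVP to estimate the one at B3LYP-D3(BJ)/def2-TZVP, give or take 1.3 kcal/mol, as far as that span reaches from the median; the margin tells how well the one level can stand in for the other in this class, not how accurate either is. Worked on this step, 1.2 kcal/mol less 14.5 kcal/mol makes -13.3 kcal/mol, where B3LYP-D3(BJ)/def2-TZVP gives -12.8 kcal/mol; the difference, 0.5 kcal/mol, is inside the margin.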